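On seeing the structures, the forecaster thought of a cycloaddition in which a five-membered oxygen ring supplies four carbons and an alkene supplies two. To fix the names: partner A is `Br[c:9]1[cH:5][cH:7][cH:6]o1`, which bears C5, C6, C7 and C9, and partner B is `[CH2:2]=[C:8](C)C=O`, which bears C2 and C8. As drawn, two new bonds are needed. C9-C2 forms between the carbon that bears bromine and the methylene end of the alkene. C6-C8 forms between the other carbon next to the ring oxygen and the alkene carbon that bears the methyl group and the aldehyde group. Inside the old ring, C5-C7 rises to a double bond while C9-C5 and C6-C7 drop to single bonds, as does the alkene's C2-C8, and the product `C[C@@]1(C=O)C[C@]2(Br)C=C[C@H]1O2` is a bicycle with an oxygen bridge.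

The forecaster reasoned that the oxygen ring would give up its special stability only reluctantly. It expected the aldehyde group to ease the climb by pulling electron density out of the reacting double bond. The bromine was thought to be a weak electron-withdrawing group that would not help much. From these points the forecaster guessed its value for the barrier.

For the geometry, the forecaster expected two unequal forming bonds. It reasoned that C8 would bond late, since that carbon ends up with four carbon neighbours and carries the aldehyde group. The bare methylene C2 should bond first, in the forecaster's view, and C9 should be the ring end best able to carry positive character. C9-C2 was therefore expected to be the shorter contact and C6-C8 the longer one. The forecaster judged that both distances would still be far from a finished single bond, and it concluded that the saddle point would come early.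

Now to the optimised structure. The reacting atoms form a ring of six at an endo transition state, which has the aldehyde group s-cis to the reacting double bond beside it and has a single imaginary frequency of 468i cm-1. On the bromine side the geometry shows C9-C2 at 1.92 Å at the transition state. The forecast of 2.15 Å for C9-C2 was 0.23 Å too long. On the side of the aldehyde-bearing carbon the saddle point has C6-C8 at 2.52 Å. For this contact, the forecast of 2.55 Å for C6-C8 was 0.03 Å too long, which counts as a hit. The motion along the imaginary mode is shared unevenly: C9-C2 makes up 82% of the stretching of the two forming bonds in the imaginary mode.

How high is the climb? A word on conventions: what follows is electronic energy at ωB97X-D/def2-SVP on geometries from B3LYP-D3(BJ)/def2-SVP in the gas phase wherever nothing else is named, with each barrier counted from the separated molecules. The calculation finds a barrier in electronic energy above the separated molecules at ωB97X-D/def2-SVP//B3LYP-D3(BJ)/def2-SVP in the gas phase that comes to 19.2 kcal/mol. The blind forecast of 21.0 kcal/mol for the barrier in electronic energy above the separated molecules at ωB97X-D/def2-SVP//B3LYP-D3(BJ)/def2-SVP in the gas phase was 1.8 kcal/mol too high, which counts as a hit. Beyond the saddle point comes a reaction energy in electronic energy between the separate, relaxed molecules of the two sides at ωB97X-D/def2-SVP//B3LYP-D3(BJ)/def2-SVP in the gas phase that comes to -13.5 kcal/mol.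

What remains is where on the path the saddle point sits, and that is a matter of bond orders. Here bond orders are Wiberg bond orders in the IAO basis and charges are IAO charges, at B3LYP-D3(BJ)/def2-SVP. By this count, C9-C2 has made 56% of its change in bond order at the transition state, while C6-C8 has made 25% of its change in bond order. Over the pair, the two forming bonds have made 41% of their change in bond order on average. As to position, the blind forecast that the transition state would be early does not hold: the saddle point is central.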